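Which bonds change in `[cH:2]1[cH:3][n:8][n:11][cH:6][n:10]1.CS(=O)(=O)[C:9](C)=[CH2:7]>>CS(=O)(=O)[C@@:9]1(C)[C@@H:6]2[N:11]=[N:8][C@@H:3]([CH:2]=[N:10]2)[CH2:7]1`, and where does this step stand within its class? The step drawn here, read from left to right, is a Diels-Alder reaction of an azine with an alkene.

Two bonds have to be made, C3-C7 and C6-C9, and the drawing shows none that breaks. C7-C9 drops to a single bond. In the azine ring, C3-N8, N11-C6, C2-C3 and C6-N10 drop to single bonds, and N8-N11 and C2-N10 rise to double bonds. The azine `[cH:2]1[cH:3][n:8][n:11][cH:6][n:10]1` is a six-membered ring of three carbons and three nitrogens, with N8 bonded to N11 and with N10 set between C2 and C6. Each of C2, C3 and C6 carries one hydrogen. C3 has C2 and N8 as ring neighbours, and C6 has the two nitrogens N10 and N11. The alkene `[CH2:7]=[C:9](C)S(C)(=O)=O` has a methylene end at C7, and C9 carries a methyl group and a methylsulfonyl group. The new bonds join the methylene end to C3 and the substituted carbon to C6. The product `C[C@@:9]1(S(C)(=O)=O)[CH2:7][C@@H:3]2[CH:2]=[N:10][C@H:6]1[N:11]=[N:8]2` is a bicycle whose bridgeheads, C3 and C6, are linked by three two-atom bridges: N8-N11, N10-C2 and C9-C7. C3, C6 and C9 are stereocentres as drawn.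

The comparison is of electronic energies in the gas phase; by reaction energy is meant the difference between the separate, relaxed molecules of the two sides; only the level of the energy changes: the geometries are those of B3LYP-D3(BJ)/def2-SVP. At B3LYP-D3(BJ)/def2-SVP this step's reaction energy is -17.9 kcal/mol; at B3LYP-D3(BJ)/def2-TZVP it is -8.9 kcal/mol; the shift is +9.0 kcal/mol. For this class (586 counted steps), the shift has a median of +6.0 kcal/mol, eight of ten from +5.1 kcal/mol to +7.5 kcal/mol; this step is among those counted and lies over that span. For a further step in this class, the reaction energy at B3LYP-D3(BJ)/def2-TZVP is estimated as the one at B3LYP-D3(BJ)/def2-SVP plus 6.0 kcal/mol, allowing 1.5 kcal/mol, that span's farthest reach from its median; such a margin covers the move from one level to the other and says nothing of the error left at the second. On this step: -17.9 kcal/mol plus 6.0 kcal/mol gives -11.9 kcal/mol; the calculation at B3LYP-D3(BJ)/def2-TZVP has -8.9 kcal/mol, a gap of 3.0 kcal/mol, outside the margin. For steps of this kind the more reliable ωB97M-V/def2-TZVP puts the reaction energy about 10 kcal/mol lower than B3LYP-D3(BJ)/def2-TZVP does, which would make it about -19 kcal/mol for this step.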